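Start with the two partners as drawn. In `C/[CH:7]=[CH:1]\N` the double bond C1-C7 has an amino group on C1 and a methyl group on C7. In `C=[CH:3][NH:5]O` the nitrogen N5 carries a hydroxy group and a vinyl group, attached through C3. In the product `C=[CH:3][C@@H:7](C)[C@@H:1](N)[NH:5]O`, C7 carries the vinyl group and the methyl group, while C1 carries the amino group and N5 with its hydroxy group. So the step reads like this: C7-C3 forms, C1-N5 forms, N5-C3 breaks, and C1-C7 drops to a single bond.

At the saddle point of this step, C7, C1, N5 and C3 form a ring of four atoms. That saddle point and the minima on both sides were optimised at B3LYP-D3(BJ)/def2-SVP in the gas phase, and every other level is a single point on those geometries. A barrier quoted in a paper belongs to a level, so I want to see the levels side by side. How high is this barrier? And how far does the number differ at B3LYP/def2-SVP and then at M06-2X/def2-TZVP?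

Energies are given in electronic energy at B3LYP-D3(BJ)/def2-SVP in the gas phase, unless something else is named, and a barrier is counted from the separated molecules. The optimised saddle point stands at a barrier of 47.7 kcal/mol in electronic energy above the separated molecules at B3LYP-D3(BJ)/def2-SVP in the gas phase. The first single point on those geometries gives a barrier of 54.2 kcal/mol in electronic energy above the separated molecules at B3LYP/def2-SVP//B3LYP-D3(BJ)/def2-SVP in the gas phase. The second single point gives a barrier of 51.5 kcal/mol in electronic energy above the separated molecules at M06-2X/def2-TZVP//B3LYP-D3(BJ)/def2-SVP in the gas phase.

Now each of these goes against the geometry's own level, in the same order. In electronic energy in the gas phase, the change from B3LYP-D3(BJ)/def2-SVP to B3LYP/def2-SVP//B3LYP-D3(BJ)/def2-SVP raises the barrier, counted from the separated molecules, by 6.5 kcal/mol. For the second single point, in electronic energy in the gas phase, the change from B3LYP-D3(BJ)/def2-SVP to M06-2X/def2-TZVP//B3LYP-D3(BJ)/def2-SVP raises the barrier, counted from the separated molecules, by 3.8 kcal/mol.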